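Let us start with what stands on the board. The reactant `[H]/[C-:4]=[N+:3]1/NC[CH2:8]1` is a four-membered ring: N3 carries the formal positive charge, and inside the ring it is bonded to a neighbouring nitrogen with its hydrogen on one side and to the methylene carbon C8 on the other. Outside the ring, N3 holds a double bond to C4, and C4 has a single hydrogen and the formal negative charge. We have, then, a carbon with a lone pair right next to the ring bond C8-N3.

Now the product, `C1N[N:3]=[CH:4][CH2:8]1`. Here C4 sits inside a five-membered ring, between N3 and C8, and no formal charges remain. Reading one drawing against the other, C8-N3 breaks and C8-C4 forms: the methylene group moves from nitrogen over to the adjacent carbon, and the ring takes C4 in. Every other bond of the skeleton is drawn as it was.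

What do we want to know? How high is the saddle point for this shift of C8, and how far does that number depend on the level at which we evaluate it? We found the saddle point and the two minima at B3LYP-D3(BJ)/def2-SVP, and the other levels are single points on those structures. Before any energy goes on the board, we fix our convention: unless something else is named, an energy here is an electronic energy at B3LYP-D3(BJ)/def2-SVP in the gas phase, and a barrier is counted from the minimum at the reactant end of the path.

For the step at the geometry's own level we obtain a barrier in electronic energy above the minimum at the reactant end of the path at B3LYP-D3(BJ)/def2-SVP in the gas phase that comes to 50.5 kcal/mol. The same calculation yields a -65.1 kcal/mol reaction energy in electronic energy between the minima at the two ends of the path at B3LYP-D3(BJ)/def2-SVP in the gas phase.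

Next we take the level whose name differs only by the missing correction term, and it comes out with a barrier in electronic energy above the minimum at the reactant end of the path at B3LYP/def2-SVP//B3LYP-D3(BJ)/def2-SVP in the gas phase that comes to 50.8 kcal/mol. As for the shift, going from B3LYP-D3(BJ)/def2-SVP to B3LYP/def2-SVP//B3LYP-D3(BJ)/def2-SVP, in electronic energy in the gas phase, moves the barrier, counted from the minimum at the reactant end of the path, by 0.3 kcal/mol, which counts as about the same. For the ends of the path we get a -64.7 kcal/mol reaction energy in electronic energy between the minima at the two ends of the path at B3LYP/def2-SVP//B3LYP-D3(BJ)/def2-SVP in the gas phase.

The remaining level changes both parts of the name, and there we have a barrier in electronic energy above the minimum at the reactant end of the path at M06-2X/def2-TZVP//B3LYP-D3(BJ)/def2-SVP in the gas phase that comes to 45.3 kcal/mol. The two ends of the path are separated by a -64.6 kcal/mol reaction energy in electronic energy between the minima at the two ends of the path at M06-2X/def2-TZVP//B3LYP-D3(BJ)/def2-SVP in the gas phase. Against our starting level, going from B3LYP-D3(BJ)/def2-SVP to M06-2X/def2-TZVP//B3LYP-D3(BJ)/def2-SVP, in electronic energy in the gas phase, lowers the barrier, counted from the minimum at the reactant end of the path, by 5.1 kcal/mol.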